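`CC(C)(C)[C+]([CH:4]=[CH2:1])/[CH:7]=[CH:2]/Cl`

Start with the cation on the left. One unlabelled carbon carries the positive charge as drawn, and three groups hang from it: a tert-butyl group and two unsaturated arms. C4 and C7 are the two carbons next to the charged carbon. C4 is double-bonded to C1, a methylene end with two hydrogens and nothing else on it. C7 is double-bonded to C2, and C2 holds the chlorine and one hydrogen. So one arm ends in a bare methylene and the other ends in a carbon with a chlorine on it. The tert-butyl group sits on neither end: it stands on the charged carbon, two bonds away from each of them.

The reaction as drawn is `CC(C)(C)[C+]([CH:4]=[CH2:1])/[CH:7]=[CH:2]/Cl>>CC(C)(C)C1=[CH:7][C@@H:2](Cl)[CH2:1][CH+:4]1`.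

Both sides hold the same atoms and the same overall charge, so this is a change within one cation. The right-hand structure contains a five-membered carbon ring. That ring runs through the tert-butyl-bearing carbon, C7, C2, C1 and C4. C1-C2 is the bond that forms, and it closes the ring. C1-C4 drops to a single bond. C7-C2 drops to a single bond as well. The remaining double bond is drawn between C7 and the carbon with the tert-butyl group, and the positive charge is drawn on C4. The chlorine stays on C2, which is a stereocentre in the structure on the right.

As drawn, from left to right, this step is a 4 pi electrocyclic ring closure of a pentadienyl cation.

The drawings leave open how high the step climbs and where along the way the top stands. Unless something else is named, an energy here is an electronic energy at B3LYP-D3(BJ)/def2-SVP in the gas phase, and a barrier is counted from the minimum at the reactant end of the path. The charges are IAO charges and the bond orders are of Wiberg's kind, in the IAO basis.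

The two atoms to watch are C1 and C2, the pair that has to join: at 50% of the stretch of the path in which the bonds change the electronic energy at B3LYP-D3(BJ)/def2-SVP in the gas phase is 10.7 kcal/mol above the minimum at the reactant end of the path, with C1-C2 at 2.15 Å (bond order 0.38).

Where does the transition state lie? The transition state lies at 54% of the stretch of the path in which the bonds change.

How high is that top? The calculation gives a barrier of 10.8 kcal/mol in electronic energy above the minimum at the reactant end of the path at B3LYP-D3(BJ)/def2-SVP in the gas phase. Beside it stands a barrier of 8.9 kcal/mol in electronic energy above the minimum at the reactant end of the path at ωB97M-V/def2-TZVP//B3LYP-D3(BJ)/def2-SVP in the gas phase.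

How far has the bond change come at that top? Judged by how far the bond change has come at the transition state, 40% (under 40% early, over 60% late), the transition state is central; the per cent of the stretch says where it lies on the way, which is another measure.

And at what point has the new bond gone half of its way? C1-C2 reaches half of its change at 60% of the stretch of the path in which the bonds change. The path runs in one stage.

Then C1-C2 once more: at 99% of the stretch of the path in which the bonds change the electronic energy at B3LYP-D3(BJ)/def2-SVP in the gas phase is 3.3 kcal/mol below the minimum at the reactant end of the path, with C1-C2 at 1.57 Å (bond order 0.94). At 99% of that stretch the path is not yet at its end: the energy there lies 3.7 kcal/mol above the minimum at the product end of the path. The step has a reaction energy in electronic energy between the minima at the two ends of the path at B3LYP-D3(BJ)/def2-SVP in the gas phase that comes to -7.0 kcal/mol.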